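`CC[CH:8]=[N+:4]=[N-:6].C/[N:7]=[CH:9]/CCC#N`

I have to make two bonds, C8-C9 and N6-N7, and this is the reaction as drawn: `CC[CH:8]=[N+:4]=[N-:6].C/[N:7]=[CH:9]/CCC#N>>CC[C@H:8]1[N:4]=[N:6][N:7](C)[C@H:9]1CCC#N`. The step drawn here, read from left to right, is a 1,3-dipolar cycloaddition of a diazo compound to an imine. Nothing is drawn as breaking. I read the left side atom by atom. C8 carries an ethyl group and one hydrogen, and it is double-bonded to N4. N4 bears the formal plus charge. N6 is the terminal nitrogen and bears the formal minus charge. In the other partner, N7 carries a methyl group and is double-bonded to C9. C9 carries one hydrogen and the cyanoethyl chain. The cyano group keeps its drawn bonds. Now the right side. C8, N4, N6, N7 and C9 make a ring of five atoms. C8-N4 drops to a single bond. C9-N7 drops to a single bond. N7 now has three single bonds, to its methyl group, to N6 and to C9. The formal charges on N4 and N6 are gone. That is the whole bookkeeping, and I commit to it. I keep two labels in view from here on: C8-C9 and N6-N7.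

Now I need terms for the path. Unless the sentence names something else, read every energy as electronic energy at B3LYP-D3(BJ)/def2-SVP in the gas phase and every barrier as measured from the complex of the two partners. Also, the bond orders are of Wiberg's kind, in the IAO basis.

On the climb I watch C8-C9 and N6-N7, the two pairs I have to join. At 26% of the stretch of the path in which the bonds change, the electronic energy at B3LYP-D3(BJ)/def2-SVP in the gas phase is 16.5 kcal/mol above the complex of the two partners, with C8-C9 at 2.27 Å (bond order 0.24), N6-N7 at 2.40 Å (0.14).

I move on to the top. Where does the transition state lie? The transition state lies at 41% of the stretch of the path in which the bonds change. Is that transition state early or late? Early or late is judged here by the bond orders: on average the two forming bonds have come 38% of their way at the transition state (early under 40%, late over 60%), which makes it early; the place on the way, in per cent of the stretch, is a second measure.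

I note that and go on to the height. How high is the barrier? The calculation gives a 19.8 kcal/mol barrier in electronic energy above the complex of the two partners at B3LYP-D3(BJ)/def2-SVP in the gas phase. Beside it stands a 21.2 kcal/mol barrier in electronic energy above the complex of the two partners at ωB97M-V/def2-TZVP//B3LYP-D3(BJ)/def2-SVP in the gas phase. Along the path the bonds change in one stage.

Then I look at C8-C9 and N6-N7 again, beyond the transition state. At 74% of the stretch of the path in which the bonds change, the electronic energy at B3LYP-D3(BJ)/def2-SVP in the gas phase is 2.6 kcal/mol above the complex of the two partners, with C8-C9 at 1.62 Å (bond order 0.91), N6-N7 at 1.82 Å (0.72). At 74% of that stretch the path is not yet at its end: the energy there lies 19.5 kcal/mol above the minimum at the product end of the path. The computed step has a reaction energy of -16.9 kcal/mol in electronic energy between the minima at the two ends of the path at B3LYP-D3(BJ)/def2-SVP in the gas phase.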